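Note to self, start from the drawing: `[N-:6]=[N+:8]=[O:2].C[C:3]#[C:1]Cc1ccccc1>>C[c:3]1[o:2][n:8][n:6][c:1]1Cc1ccccc1`. On the alkyne, C3 carries a methyl group and C1 carries a methylene group with a phenyl ring on it. The step drawn here, read from left to right, is a 1,3-dipolar cycloaddition of nitrous oxide to an alkyne. Nitrous oxide is a chain of three atoms with N8 in the middle: N6 at one end has the formal minus charge, N8 has the formal plus charge, and O2 sits at the other end. Both of its bonds are drawn double. The partner is an internal alkyne, with C3-C1 drawn as the triple bond and a carbon substituent on each of its two atoms. Two bonds form: O2-C3 joins the oxygen end to the carbon with the methyl group, and N6-C1 joins the nitrogen end to the carbon with the methylene group. At the saddle point the reacting atoms form a ring of five atoms. The product has a new five-membered ring of one oxygen, two nitrogens and two carbons, with O2-N8, N8-N6 and C3-C1 as ring bonds. C3 now bears O2 beside its methyl group, C1 bears N6 beside its methylene group, and the formal charges on N6 and N8 are gone. In the steps of this class two molecules meet at the saddle point; either barrier is a height above the separated molecules; energies, harmonic frequencies and geometries are from B3LYP-D3(BJ)/def2-SVP, each gas ideal, 1 atm, 298.15 K. The Gibbs free energy of activation is the electronic barrier plus the changes in zero-point energy and thermal enthalpy, plus the entropy term, which is minus the temperature times the change in entropy. In free energy the barrier of this step reads 35.1 kcal/mol, in electronic energy 23.0 kcal/mol: they differ by the correction, +12.1 kcal/mol. +12.1 kcal/mol is the entropy term by itself: where two molecules moved and turned freely, one unit does so at the saddle point, and the rest has become vibration. 119 steps counted for the class: a median correction of +11.0 kcal/mol, four in five between +10.5 kcal/mol and +12.3 kcal/mol; this step's correction lies inside that range. The electronic barrier of a further step, raised by 11.0 kcal/mol, estimates the barrier in free energy; the margin, 1.3 kcal/mol, was enough for at least four in five counted steps. This step's own sum, 34.0 kcal/mol, misses the computed 35.1 kcal/mol by 1.1 kcal/mol: inside the margin.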